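Let us start with what stands on the board. The reactant `CC1(C)C[CH:9]=[N+:5]([O-:2])[C:6]1=O` is a five-membered ring. In it N5 carries a formal positive charge, is drawn with a double bond to C9, and bears O2 outside the ring with a formal negative charge. Its other ring neighbour is the carbonyl carbon C6, and next to C6 sits the quaternary carbon with two methyl groups. The product `CC1(C)C[CH:9]=[N:5][O:2][C:6]1=O` is a six-membered ring without formal charges. To get there, C6-O2 forms and C6-N5 breaks, so O2 enters the ring between N5 and C6. The reacting atoms C6, N5 and O2 make a ring of three atoms at the saddle point.

What would one say from the structures alone? The forecaster reasoned that O2 is bound to N5 and therefore only one atom away from the carbon it must reach. It reasoned that the approach is awkward, so both partial bonds should be long. The forecaster thought that C6 must loosen from the cationic nitrogen before O2 can engage, so the breaking bond should be somewhat further along than the forming one. For the barrier, the forecaster argued that the cost of a three-centre acyl shift would be partly offset by the disappearance of the charge separation.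

Now the geometry. The optimised saddle point has C6-O2 at 1.66 Å and C6-N5 at 1.61 Å at the transition state. For the new bond, the forecast of 1.90 Å for C6-O2 is 0.24 Å longer than the calculated value. The forecast of 1.85 Å for C6-N5 is 0.24 Å longer than the calculated value.

How far has each bond come? A word on definitions: the bond orders are of Wiberg's kind, in the IAO basis and the charges are IAO charges, at B3LYP-D3(BJ)/def2-SVP. We find that C6-O2 has covered 47% of the way to its product bond order at the transition state, and that C6-N5 has covered 34% of the way to its product bond order. The blind forecast that C6-N5 would be further along than C6-O2 at the transition state has the numbers leaning against it: they put C6-O2 ahead, though not by enough on every measure for a firm call. As for the place between the two ends, the transition state is central.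

Where does the charge sit on the way? On the oxygen the calculation has -0.46 e on O2 at the reactant end of the path and then -0.32 e on O2 at the transition state. On the nitrogen we read 0.24 e on N5 at the reactant end of the path and 0.00 e on N5 at the transition state.

Only now the energies, and the convention goes on the board once: what follows is electronic energy at ωB97M-V/def2-TZVP on geometries from B3LYP-D3(BJ)/def2-SVP in the gas phase wherever nothing else is named, with each barrier counted from the minimum at the reactant end of the path. The step ends with a -15.0 kcal/mol reaction energy in electronic energy between the minima at the two ends of the path at ωB97M-V/def2-TZVP//B3LYP-D3(BJ)/def2-SVP in the gas phase. The climb to the three-atom ring is a barrier in electronic energy above the minimum at the reactant end of the path at ωB97M-V/def2-TZVP//B3LYP-D3(BJ)/def2-SVP in the gas phase that comes to 71.8 kcal/mol. Concerning that height, the blind forecast of 26.0 kcal/mol for the barrier in electronic energy above the minimum at the reactant end of the path at ωB97M-V/def2-TZVP//B3LYP-D3(BJ)/def2-SVP in the gas phase lies 45.8 kcal/mol under the calculated value.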